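`Clc1co[c:4]([N:2]=[N+:9]=[N-:8])[n:3]1>>Clc1co[c:4]2[n:2][n:9][n:8][n:3]12`

`c1c[n:3][c:4]([N:2]=[N+:9]=[N-:8])o1>>c1c[n:3]2[n:8][n:9][n:2][c:4]2o1`

The two reactions drawn here belong to one class: read from left to right, each is an azide-tetrazole ring closure.

The single change: the chloro member has a chlorine atom on a ring carbon where the hydrogen member has a hydrogen atom. Each reactant is a five-membered oxazole ring with an azide group on the carbon between the ring oxygen and the ring nitrogen. That carbon is C4 and the ring nitrogen is N3. The azide chain runs N2, N9, N8, with N2 bonded to C4 and N8 as the terminal nitrogen. In both members N3-N8 forms, and no bond breaks as drawn. C4-N2 rises to a double bond and C4-N3 drops to a single bond. The changed group sits on the ring carbon bonded to N3: next to an atom that gains a bond, and on no reacting atom itself. Each product is a fused bicycle, a five-membered tetrazole ring joined to the oxazole ring. The two rings share C4-N3.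

The level B3LYP-D3(BJ)/def2-SVP and the gas phase apply to every barrier here; no lower barrier is named where the two lie within 1.0 kcal/mol; the two barriers have the same kind of zero: the reactant at its lowest located minimum; one set of geometries, from B3LYP-D3(BJ)/def2-SVP, serves both kinds of energy, and the harmonic frequencies come from there too; 298.15 K and 1 atm, ideal gas, are the conditions of the free energies.

In electronic energy the barrier is 31.7 kcal/mol for the chloro member and 29.5 kcal/mol for the hydrogen member, a gap of 2.2 kcal/mol with the hydrogen member as the lower.

In free energy the calculation gives 32.1 kcal/mol for the chloro member and 30.0 kcal/mol for the hydrogen member: the hydrogen member has the lower barrier, by 2.1 kcal/mol.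

The change from electronic energy to free energy moves the chloro member's barrier by +0.4 kcal/mol and the hydrogen member's by +0.5 kcal/mol; with its sign, as the hydrogen member's barrier less the chloro member's, the gap reads -2.2 kcal/mol and then -2.1 kcal/mol: a move of 0.1 kcal/mol.

Taking the counted pairs of the class together, 424 pairs of 368 reactions, the sizes of the moves have these medians: 0.3 kcal/mol for a barrier, 0.1 kcal/mol for a gap; for eight of ten gaps the move is 0.3 kcal/mol or less; of the 82 pairs whose gap is called in electronic energy, the order in free energy is the same in 79, the reverse in none and too close to call in 3; this pair is among those counted.

Should a further pair of this class come up, the gap in free energy is estimated as the gap in electronic energy, plus or minus 0.3 kcal/mol in eight cases of ten; against a gap's 0.1 kcal/mol, a barrier's own median move is 0.3 kcal/mol: twice as much or more; the 0.3 kcal/mol comes from the spread of the gaps' moves and says nothing of the error of the harmonic treatment.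

This pair's own move of the gap, 0.1 kcal/mol, lies within the 0.3 kcal/mol that covers eight cases of ten; and the order stands: the lower barrier is the hydrogen member's in electronic energy and in free energy.

How often such an estimate holds was counted on some computed cases of the class; for further cases it may hold less often.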